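Note to self, for rereading. Bonds to make and break in `FC[C:5](CF)=[O+:8][O-:1].COCC[OH:4]>>COCC[O:4][C:5](CF)(CF)[O:8][OH:1]`: C5-O4 forms, O1-H4 forms, O4-H4 breaks. C5-O8 drops to a single bond, as drawn.

On the left, `[O-:1][O+:8]=[C:5](CF)CF` has C5 carrying two fluoromethyl groups and a double bond to O8. O8 has a formal positive charge and is joined to O1, the terminal oxygen, with a formal negative charge. The other molecule, `COCC[OH:4]`, is an alcohol with a methoxy group at the far end of a two-carbon chain, and its hydroxyl oxygen O4 carries H4. On the right, `COCC[O:4][C:5](CF)(CF)[O:8][OH:1]` has C5 bonded to O4, O8 and both fluoromethyl groups, and the former H4 bonded to O1, which stays joined to O8. Neither O8 nor O1 carries a formal charge there. So O4 trades H4 for C5, and O1 takes up H4. O1-H4 and O4-H4 share H4; C5-O4 ties the alcohol's oxygen to the carbon of the other molecule.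

The step drawn here, read from left to right, is an addition of the O-H bond of a single water or alcohol molecule across a carbonyl oxide, computed in the gas phase.

Conventions for these notes: the setting, unless another is named: electronic energy, B3LYP-D3(BJ)/def2-SVP, the gas phase, with a barrier measured from the complex of the two partners. Also, bond orders are Wiberg bond orders in the IAO basis. The path has a single stage.

Look at the distances from O4 to C5, from H4 to O1 and from H4 to O4. In the calculation, at 4% of the stretch of the path in which the bonds change, the electronic energy at B3LYP-D3(BJ)/def2-SVP in the gas phase is 3.8 kcal/mol above the complex of the two partners, with C5-O4 at 2.30 Å (bond order 0.12), O1-H4 at 1.75 Å (0.13), O4-H4 at 1.00 Å (0.75).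

How high is the climb? The climb comes out as a 6.1 kcal/mol barrier at B3LYP-D3(BJ)/def2-SVP in the gas phase, in electronic energy, above the complex of the two partners. Right beside it stands a 6.4 kcal/mol barrier at ωB97M-V/def2-TZVP//B3LYP-D3(BJ)/def2-SVP in the gas phase, in electronic energy, above the complex of the two partners.

Where does the transition state lie? The transition state lies at 37% of the stretch of the path in which the bonds change.

And how far have the bonds changed there, going by bond order? The three forming and breaking bonds have made 28% of their change in bond order at the transition state, on average: by that measure (under 40% early, over 60% late) it is early; where it lies on the way, in per cent of the stretch, is another measure.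

Do the two bonds at H4, O1-H4 and O4-H4, change together or one after the other? Along the path O1-H4 and O4-H4 change together, and at the transition state, O1-H4 and O4-H4 are about equally far along.

Where does each of the three bonds reach its midpoint? C5-O4 reaches half of its change at 45% of the stretch of the path in which the bonds change, O1-H4 reaches half of its change at 45% of that stretch, and O4-H4 reaches half of its change at 46% of that stretch.

Back to the same atoms, O4, C5, H4 and O1, for one more look. The computed path has at 96% of the stretch of the path in which the bonds change, the electronic energy at B3LYP-D3(BJ)/def2-SVP in the gas phase is 25.1 kcal/mol below the complex of the two partners, with C5-O4 at 1.44 Å (bond order 0.93), O1-H4 at 0.98 Å (0.80), O4-H4 at 1.85 Å (0.07).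

From the point at 96% of that stretch the energy has 7.8 kcal/mol yet to fall to the minimum at the product end of the path. The calculation gives a -32.9 kcal/mol reaction energy at B3LYP-D3(BJ)/def2-SVP in the gas phase, in electronic energy, between the minima at the two ends of the path.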